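Start at the sulfur of `Cc1ccc(C(=O)[N:6]=[S@@:1](C)[CH2:9][CH3:8])cc1>>[CH2:8]=[CH2:9].Cc1ccc(C(=O)[NH:6][S:1]C)cc1`: S1 carries a methyl group, an ethyl group and a double bond to N6, and it is drawn as a stereocentre. As drawn, from left to right, this step is a syn elimination of a sulfilimine over five centres, the nitrogen taking the beta hydrogen, giving an alkene and a sulfenamide.

What stands on the nitrogen? N6 bears no hydrogen in the reactant, and its other neighbour is the carbonyl carbon of a benzoyl group, whose ring holds a methyl group in the para position. And the ethyl group on sulfur? Its methylene carbon C9 is bonded to S1, which makes C9 the alpha carbon. Its methyl carbon C8 is the beta carbon and bears three hydrogens, one of them H8.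

Which bonds change? The C9-S1 bond breaks, the H8-C8 bond breaks and the H8-N6 bond forms, while C8-C9 rises to a double bond. One molecule enters the step and two come out of it. What is new in them? One is ethene, `[CH2:8]=[CH2:9]`, with a double bond between C8 and C9 and two hydrogens on each of these carbons. The other is the sulfenamide `C[S:1][NH:6]C(=O)c1ccc(C)cc1`, in which N6 now bears the former H8 and S1 bears the methyl group and a single bond to N6.

Harmonic frequencies, geometries and energies all come from B3LYP-D3(BJ)/def2-SVP; an ideal gas, 1 atm, 298.15 K; both barriers are heights above the reactant at its lowest located minimum; throughout this class one molecule passes through the saddle point. Zero-point energy, thermal enthalpy and entropy all change on the way up; the first two changes, and minus the temperature times the third, make the electronic barrier a free energy of activation. The correction of -3.2 kcal/mol carries this step's electronic barrier, 24.7 kcal/mol, to the barrier in free energy, 21.5 kcal/mol. Four in five corrections among 95 counted steps of this class fall between -4.2 kcal/mol and -3.1 kcal/mol; the median is -3.6 kcal/mol; the step told here lies inside that range. On a further step of the class take 3.6 kcal/mol off the electronic barrier and keep a margin of 0.6 kcal/mol: that held in at least four of five counted steps. Checked on this step itself: 21.1 kcal/mol from the rule, 21.5 kcal/mol from the calculation, a distance of 0.4 kcal/mol, inside the margin. On the same geometries the more reliable ωB97M-V/def2-TZVP gives this step an electronic barrier of 35.5 kcal/mol.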